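A: On seeing `CC[S@:5]([CH2:4][CH:3]=[CH2:8])=[N:1]C(C)=O>>CC[S:5][N:1](C(C)=O)[CH2:8][CH:3]=[CH2:4]`, the forecaster pictured the allyl unit shared across all three of its carbons at the saddle point. As drawn, from left to right, this step is a [2,3] rearrangement of an allyl sulfilimine to an N-allyl sulfenamide.

B: What can we read off the drawing alone?

A: C8-N1 forms and C4-S5 breaks. C3-C4 rises to a double bond and C8-C3 drops to a single bond. The link between S5 and N1 is drawn double on the left and single on the right. S5 keeps its ethyl group and N1 keeps its acetyl group.

B: What did the forecaster make of those two groups?

A: The forecaster reasoned that the acetyl group would stabilize the negative charge on N1, but mistakenly pictured that charge developing as the allyl unit detached from sulfur, when N1 already carries it in the ylide-like sulfilimine. It thought that the ethyl group would help S5 bear its positive character.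

B: And the balance of the bonds?

A: The forecaster argued that a weak sulfur-carbon bond and an ylide-like sulfur-nitrogen link were traded for a strong carbon-nitrogen bond and an ordinary sulfenamide. It concluded that the step should be clearly exergonic.

B: Where would that put the transition state?

A: The forecaster judged that it should lie in the middle of the path. The carbon-sulfur bond would be stretched well beyond its normal length. The new carbon-nitrogen bond was expected to be still long but already committed. The forecaster guessed a distance for each of these two bonds and a free energy barrier as well.

B: Then to the calculation. Begin with the new bond.

A: The computed path ends with C8-N1 measuring 1.46 Å at the product end of the path. The same path also holds C8-N1 measuring 2.26 Å at the transition state. The forecast of 2.15 Å for C8-N1 came out 0.11 Å too short, which counts as a hit.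

B: And the bond to sulfur?

A: The path opens with C4-S5 measuring 1.88 Å at the reactant end of the path. The calculation then has C4-S5 measuring 2.48 Å at the transition state. The forecast of 2.35 Å for C4-S5 came out 0.13 Å too short, which counts as a hit.

B: Distances are one measure. How far have the bonds come by their orders?

A: Bond orders are Wiberg bond orders in the IAO basis and charges are IAO charges, at B3LYP-D3(BJ)/def2-SVP. The new bond stands at a bond order of 0.31 for C8-N1 at the transition state, and the bond to sulfur stands at a bond order of 0.35 for C4-S5. Within the allyl unit the computed structure has a bond order of 1.47 for C3-C4 and a bond order of 1.48 for C8-C3. C8-N1 has made 31% of its change in bond order, and C4-S5 has made 58% of its change in bond order. The two forming and breaking bonds have made 45% of their change in bond order on average. The blind forecast that the transition state would be central holds: this is a central transition state.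

B: What about the sequence of the two bonds?

A: Along the path C8-N1 lags behind C4-S5. Along the path the bonds change in one stage.

B: That leaves the energies. What are they counted from?

A: The convention first: barriers are counted from the reactant at its lowest located minimum; unless something else is named they are given in free energy (low modes after Grimme, 1 atm), in the gas phase, at ωB97M-V/def2-TZVP//B3LYP-D3(BJ)/def2-SVP. The step as a whole comes with a reaction energy of -19.7 kcal/mol in free energy (low modes after Grimme, 1 atm) between the separate, relaxed molecules of the two sides at ωB97M-V/def2-TZVP//B3LYP-D3(BJ)/def2-SVP in the gas phase.

B: And how high is the climb?

A: The calculation has a barrier of 24.0 kcal/mol in free energy (low modes after Grimme, 1 atm) above the reactant at its lowest located minimum at ωB97M-V/def2-TZVP//B3LYP-D3(BJ)/def2-SVP in the gas phase. The blind forecast of 22.0 kcal/mol for the barrier in free energy (low modes after Grimme, 1 atm) above the reactant at its lowest located minimum at ωB97M-V/def2-TZVP//B3LYP-D3(BJ)/def2-SVP in the gas phase came out 2.0 kcal/mol too low, which counts as a hit.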